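The two reactants of this case are `C/[CH:5]=[N+:7](/C)[O-:2]` and `C[C:4]#[CH:9]`, and the product is `C[C@H:5]1[N:7](C)[O:2][C:4](C)=[CH:9]1`. Read as drawn, the nitrone carries a methyl group on C5 and another on N7, while O2 bears the formal negative charge and N7 the formal positive one. C5 also holds one hydrogen. In the alkyne, C4 is the substituted carbon, with a methyl group, and C9 is the terminal carbon, with a hydrogen. The pairing of ends is fixed by the product: the methyl-bearing C4 is joined to oxygen, and the terminal C9 is joined to the carbon end of the nitrone.

Two bonds are new. C5-C9 forms and O2-C4 forms, and with them a ring of five atoms closes, made of C5, N7, O2, C4 and C9. Within that ring, C5-N7 drops to a single bond, and the triple bond C9-C4 is drawn as a double bond in the product. The formal charges on N7 and O2 are gone in the product, and C5 becomes a stereocentre. The reacting atoms form this same five-membered ring at the transition state.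

The drawing leaves several matters open. Where along the path does the transition state lie? How long are the two new bonds there, and what bond orders do they have? How high is the barrier? And where do the two new bonds stand near the product end?

Two conventions come before the numbers. For the bonding, bond orders are Wiberg bond orders in the IAO basis. For the energies, what follows is electronic energy at B3LYP-D3(BJ)/def2-SVP in the gas phase wherever nothing else is named, with each barrier counted from the complex of the two partners.

On the general form of the path, the calculation gives that the path has a single stage. As to the place of the saddle point, judged by how far the bond changes have come, the transition state is early. What there is to look at in the molecule at this place is the pair of contacts at the two ends of the nitrone, carbon to carbon and oxygen to carbon: at 37% of the stretch of the path in which the bonds change the electronic energy at B3LYP-D3(BJ)/def2-SVP in the gas phase is 17.2 kcal/mol above the complex of the two partners, with C5-C9 at 2.18 Å (bond order 0.34), O2-C4 at 2.18 Å (0.28).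

The height of this point is the barrier of the reaction, which the calculation gives as a 17.2 kcal/mol barrier in electronic energy above the complex of the two partners at B3LYP-D3(BJ)/def2-SVP in the gas phase. A single-point energy on the same geometries gives a 20.9 kcal/mol barrier in electronic energy above the complex of the two partners at M06-2X/def2-TZVP//B3LYP-D3(BJ)/def2-SVP in the gas phase.

How does each of the two new bonds proceed beyond the saddle point? For the carbon-carbon contact, the calculation gives that C5-C9 reaches half of its change at 48% of the stretch of the path in which the bonds change. For the oxygen-carbon contact, O2-C4 reaches half of its change at 57% of that stretch.

What remains is the product end of the stretch, where the ring of five atoms is to be inspected once again through the same two distances and their bond orders, along with the energy relative to the starting complex. The calculation gives that at 96% of the stretch of the path in which the bonds change the electronic energy at B3LYP-D3(BJ)/def2-SVP in the gas phase is -32.2 kcal/mol above the complex of the two partners, with C5-C9 at 1.57 Å (bond order 0.96), O2-C4 at 1.50 Å (0.94).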